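The problem as it is set concerns the fragmentation `[H]/N=[C:2](C)\[CH:7]=[C:1](\N)[OH:4]>>[H]/N=[C:2](/C)[OH:4].N[C:1]#[CH:7]`. How high is the barrier, and which of the two bonds at the imine carbon, C2-O4 or C2-C7, is further along at the transition state? What follows is electronic energy at B3LYP-D3/TZVP in the gas phase wherever nothing else is named, with each barrier counted from the reactant as the data set optimised it on its own. The energies are the RGD1 data set's own, at B3LYP-D3/TZVP; the set assigned the saddle point to this reaction with a trained classifier and reports no path followed from it at a DFT level; bond orders and charges are ours, at B3LYP-D3(BJ)/def2-SVP on the data set's geometries.

The solution begins with the drawn structures. In the reactant `[H]/N=[C:2](C)\[CH:7]=[C:1](\N)[OH:4]` the carbon C2 carries a methyl group and the imine nitrogen and is bonded to C7. C7 is joined by a double bond to C1, and C1 carries an amino group and the hydroxyl oxygen O4. In the products, O4 stands on C2 in `[H]/N=[C:2](/C)[OH:4]`, and the two remaining labelled carbons make up the alkyne `[CH:7]#[C:1]N`. Three bonds therefore differ between the two sides as drawn. C2-O4 forms. C2-C7 breaks. C1-O4 breaks. The four reacting atoms C1, C7, C2 and O4 form a ring of four atoms at the transition state, so the hydroxyl group is handed from one carbon to the other within a single step.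

What would one expect of such a transition state from the structures alone? The forecaster reasoned that a four-centre exchange of this kind should be unfavourable in orbital terms. It reasoned that the group leaving C2 would be a carbon and therefore a poor leaving group. The forecaster thought that the amino group on C1 would steady positive character there as O4 departs, and that the imine nitrogen would make C2 somewhat receptive to the incoming oxygen. The forecaster concluded that this help would be partial and that the barrier should be very high. For the geometry, the forecaster pictured a polarised saddle point in which both breaking bonds would be stretched to much the same extent.

For the height of the step the calculation gives an 84.9 kcal/mol barrier in electronic energy at B3LYP-D3/TZVP in the gas phase (above the reactant as the data set optimised it on its own). On that quantity, the blind forecast of 62.0 kcal/mol for the barrier in electronic energy at B3LYP-D3/TZVP in the gas phase (above the reactant as the data set optimised it on its own) came out 22.9 kcal/mol too low. The two sides are separated by a reaction energy of 35.5 kcal/mol in electronic energy at B3LYP-D3/TZVP in the gas phase (between the molecules of the two sides, each as the data set optimised it on its own). For the back reaction the calculation gives a reverse barrier of 49.4 kcal/mol in electronic energy at B3LYP-D3/TZVP in the gas phase (above the separate products, each as the data set optimised it on its own).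

The next question is the geometry of the four-membered ring. The calculated saddle point shows 1.67 Å for C2-O4 and 1.58 Å for C2-C7 and 2.18 Å for C1-O4 at the transition state. For the carbon-carbon distance, the forecast of 1.97 Å for C2-C7 came out 0.39 Å too long. For the carbon-oxygen distance, the forecast of 1.95 Å for C1-O4 came out 0.23 Å too short.

The last question is how far each bond has come, and it calls for bond orders; bond orders are Wiberg bond orders in the IAO basis and charges are IAO charges, at B3LYP-D3(BJ)/def2-SVP on the data set's geometries. For the two breaking bonds, the bond order of C2-C7 at the transition state, 0.82, is larger than that of C1-O4, 0.21. In terms of shares of change, C1-O4 has made 80% of its change in bond order at the transition state, and C2-C7 has made 19% of its change in bond order. For the new bond, C2-O4 has made 56% of its change in bond order. The calculation also gives a synchronicity of 0.68 at the transition state. The charges at the saddle point include a charge of -0.65 e on O4 at the transition state and a charge of 0.21 e on C1.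

Answer: a barrier of 84.9 kcal/mol in electronic energy at B3LYP-D3/TZVP in the gas phase (above the reactant as the data set optimised it on its own); C2-O4 further along than C2-C7 at the transition state.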